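Let us put the structures on the board and read them before we touch any energy. The oxazol-2-yl case is `Cl[C:9]1=[CH:5][CH:7]=[CH:8]C1.c1coc([CH:3]=[O:6])n1>>Cl[C@@:9]12C[C@@H:8]([CH:7]=[CH:5]1)[C@@H:3](c1ncco1)[O:6]2`. The diene `Cl[C:9]1=[CH:5][CH:7]=[CH:8]C1` is a five-membered ring with a chlorine on C9. C9 is one end of the diene unit, C5 and C7 lie along it, and C8 at the other end carries a hydrogen and no other group. The aldehyde `c1coc([CH:3]=[O:6])n1` has its oxazol-2-yl group on C3, and O6 is joined to C3 by a double bond. Two bonds form, C8-C3 and C9-O6, and the reacting atoms make a ring of six atoms. C3-O6 drops to a single bond, as do C5-C9 and C8-C7, and C7-C5 rises to a double bond.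

Now the one change. The second reaction keeps the same diene and takes the aldehyde `FC(F)[CH:3]=[O:6]`, with a difluoromethyl group on C3 in place of the oxazol-2-yl group. The group that varies sits directly on C3, an atom that gains a bond, and its neighbour O6 gains the other new bond. The chlorine on C9 stays as it is in both reactions.

So we have three questions. How high is the barrier with each group? Does the swap show at C8-C3, the bond that C3 itself makes, or at C9-O6, the bond that O6 makes? And where does each reaction end?

We take the barrier to begin with. Unless something else is named, an energy here is an electronic energy at ωB97M-V/def2-TZVP on geometries from B3LYP-D3(BJ)/def2-SVP in the gas phase and a barrier is counted from the separated molecules. For this pair of aldehydes, from the difluoromethyl member to the oxazol-2-yl member the barrier in electronic energy above the separated molecules at ωB97M-V/def2-TZVP//B3LYP-D3(BJ)/def2-SVP in the gas phase goes up by 3.5 kcal/mol, from 12.8 kcal/mol to 16.3 kcal/mol.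

Now we look at each member's transition state. Throughout, charges are IAO charges and bond orders are Wiberg bond orders in the IAO basis, at B3LYP-D3(BJ)/def2-SVP. We start at C3, where the group stands, and ask how long the forming bond to C8 is. C8-C3 at the transition state of the oxazol-2-yl member, 1.96 Å, is longer than that bond at the transition state of the difluoromethyl member, 1.92 Å. Then we move to the oxygen end of the ring. C9-O6 at the transition state of the difluoromethyl member, 2.18 Å, is longer than that bond at the transition state of the oxazol-2-yl member, 2.03 Å. In the difluoromethyl member, which of the two new bonds has come further? At the transition state of the difluoromethyl member, C9-O6 is less advanced than C8-C3. And where on the path do these saddle points stand? The transition state is central in both members.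

What about the charges on the reacting atoms? The two members are about the same in the charge on C8, the charge on C9 and the charge on C3, all at the transition state. On O6 the calculation has a charge of -0.46 e on O6 at the transition state of the oxazol-2-yl member, beside a charge of -0.48 e on O6 at the transition state of the difluoromethyl member.

The products are `Cl[C@]12C=C[C@H](C1)[C@@H](c1ncco1)O2` and `FC(F)[C@@H]1O[C@]2(Cl)C=C[C@H]1C2`. Comparing these two ends of the step, the reaction energy in electronic energy between the separate, relaxed molecules of the two sides at ωB97M-V/def2-TZVP//B3LYP-D3(BJ)/def2-SVP in the gas phase for the difluoromethyl member, -19.2 kcal/mol, is lower than that for the oxazol-2-yl member, -13.6 kcal/mol. A second pair of barriers belongs here: the barrier in electronic energy above the separated molecules at B3LYP-D3(BJ)/def2-SVP in the gas phase for the oxazol-2-yl member, 14.5 kcal/mol, is higher than that for the difluoromethyl member, 8.7 kcal/mol.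

Does the C9-O6 distance at the transition state go along with the barrier in this pair?

In this pair the lower barrier in electronic energy above the separated molecules at ωB97M-V/def2-TZVP//B3LYP-D3(BJ)/def2-SVP in the gas phase goes with the longer C9-O6 distance at the transition state.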